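Given `O=[S:2]1CCCC1.C[C@:9]1(C(F)(F)F)[O:3][O:7]1>>O=[S:2]1(=[O:3])CCCC1.C[C:9](C(F)(F)F)=[O:7]`, the forecaster reasoned that the lone pair on S2 would attack O3 along the axis of the weak O3-O7 bond.

The step drawn here, read from left to right, is an oxidation of a sulfoxide to a sulfone by a dioxirane.

Partner A is `O=[S:2]1CCCC1`, which bears S2, and partner B is `C[C:9]1(C(F)(F)F)[O:3][O:7]1`, which bears O3, O7 and C9.

Which bonds have to change? Partner A is a five-membered ring of one sulfur and four carbons, and its sulfur carries one oxygen outside the ring. Partner B is a three-membered ring of one carbon and two oxygens, and its carbon also bears a methyl group and the trifluoromethyl group. From the drawing, S2-O3 forms, O3-O7 breaks, O3-C9 breaks, and O7-C9 rises to a double bond.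

How high should the barrier be? The forecaster reasoned that the trifluoromethyl group would make partner B a strong oxidant. It argued that this group should pull electron density away and lower the antibonding orbital of the oxygen-oxygen bond. It mistakenly expected the same group to stabilize the developing ketone, though a trifluoromethyl group in fact destabilizes an adjacent carbonyl. The forecaster judged the sulfur of partner A a weak nucleophile, because its lone pair should be held tightly by the polar sulfur-oxygen bond. It thought the five-membered ring would leave sulfur accessible. It concluded that the activated oxidant would offset the weak nucleophile.

What should the two breaking bonds look like at the top? The forecaster expected O3-O7 to be the bond that stretches strongly. It reasoned that O3-C9 would lengthen only slightly, because the carbonyl should form largely once O3 has departed toward sulfur.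

What kind of transition state would that make? The forecaster concluded that it would be central, since the oxygen-oxygen bond should be partway along while the carbon-oxygen bond should have barely begun.

Now to the energies. Unless the sentence names something else, read every energy as free energy (low modes after Grimme, 1 atm) at M06-2X/def2-TZVP on geometries from B3LYP-D3(BJ)/def2-SVP in the gas phase and every barrier as measured from the complex of the two partners. The path has a single stage. The step as a whole comes with a reaction energy that comes to -74.2 kcal/mol in free energy (low modes after Grimme, 1 atm) between the minima at the two ends of the path at M06-2X/def2-TZVP//B3LYP-D3(BJ)/def2-SVP in the gas phase.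

What does a surrounding medium do to the climb? At B3LYP-D3(BJ)/def2-SVP, in electronic energy, a conductor-like polarizable continuum model of acetonitrile in place of the gas phase lowers the barrier, counted from the complex of the two partners, by 1.3 kcal/mol. At B3LYP-D3(BJ)/def2-SVP, in electronic energy, a conductor-like polarizable continuum model of toluene in place of the gas phase moves the barrier, counted from the complex of the two partners, by 0.7 kcal/mol: the two values count as about the same.

And how high is the climb itself, level by level? Keeping the structures of the saddle point and of the minima on both sides as B3LYP-D3(BJ)/def2-SVP gave them, the barrier in free energy (low modes after Grimme, 1 atm) above the complex of the two partners in the gas phase is 3.5 kcal/mol at B3LYP-D3(BJ)/def2-SVP, 3.3 kcal/mol at B3LYP/6-31G(d), 2.2 kcal/mol at B3LYP-D3(BJ)/def2-TZVP, 11.4 kcal/mol at ωB97X-D/def2-TZVP and 15.9 kcal/mol at M06-2X/def2-TZVP. The blind forecast of 17.0 kcal/mol for the barrier in free energy (low modes after Grimme, 1 atm) above the complex of the two partners at M06-2X/def2-TZVP//B3LYP-D3(BJ)/def2-SVP in the gas phase came out 1.1 kcal/mol too high, which counts as a hit.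

Where do the atoms stand at the top? The optimised structures have an O3-O7 distance of 1.50 Å at the reactant end of the path and an O3-O7 distance of 1.77 Å at the transition state. The forecast of 1.95 Å for O3-O7 came out 0.18 Å too long.

Then comes the other breaking bond, with an O3-C9 distance of 1.38 Å at the reactant end of the path and an O3-C9 distance of 1.39 Å at the transition state. The forecast of 1.44 Å for O3-C9 came out 0.05 Å too long, which counts as a hit.

The bond to sulfur remains. For it the computed structures have an S2-O3 distance of 2.26 Å and an S2-O3 distance of 1.48 Å at the product end of the path.

How do the frontier orbitals of the two partners line up? Partner A has the HOMO of partner A at -6.0 eV at B3LYP-D3(BJ)/def2-SVP and the LUMO of partner A at 0.7 eV at B3LYP-D3(BJ)/def2-SVP. Partner B has the HOMO of partner B at -8.2 eV at B3LYP-D3(BJ)/def2-SVP and the LUMO of partner B at -1.4 eV at B3LYP-D3(BJ)/def2-SVP. The gap from the HOMO of partner B to the LUMO of partner A at B3LYP-D3(BJ)/def2-SVP, 8.9 eV, is larger than the gap from the HOMO of partner A to the LUMO of partner B at B3LYP-D3(BJ)/def2-SVP, 4.6 eV.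

Where has the charge gone by the top of the climb? Bond orders are Wiberg bond orders in the IAO basis and charges are IAO charges, at B3LYP-D3(BJ)/def2-SVP. Partner A has given up 0.36 e of charge at the transition state, and partner B has taken up 0.36 e of charge at the transition state. On the sulfur the calculation has a charge of 0.99 e on S2 at the reactant end of the path and a charge of 1.18 e on S2 at the transition state. The transferred oxygen carries a charge of -0.23 e on O3 at the reactant end of the path and a charge of -0.36 e on O3 at the transition state. The oxygen that stays with carbon carries a charge of -0.22 e on O7 at the reactant end of the path and a charge of -0.36 e on O7 at the transition state.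

How far has each bond come? The structure at the top has an S2-O3 bond order of 0.24, an O3-O7 bond order of 0.60 and an O3-C9 bond order of 0.92. Beside them stands an O7-C9 bond order of 1.02. O3-O7 stands at 38% of its change in bond order, while O3-C9 stands at 2% of its change in bond order. S2-O3 stands at 20% of its change in bond order. On average the three forming and breaking bonds stand at 20% of their change in bond order. O3-O7 is further along than S2-O3 at the transition state, and at the transition state, O3-O7 is further along than O3-C9.

The blind forecast that the transition state would be central does not hold: this is an early transition state.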